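`C=CC[N:8]=[N+:2]=[N-:6].c1coc([C:3]#[CH:9])n1>>C=CC[n:8]1[n:2][n:6][c:3](-c2ncco2)[cH:9]1`

`C=CC[N:8]=[N+:2]=[N-:6].FC(F)[C:3]#[CH:9]>>C=CC[n:8]1[n:2][n:6][c:3](C(F)F)[cH:9]1`

As drawn, from left to right, either reaction is a 1,3-dipolar cycloaddition of an azide to an alkyne.

One group is all that differs between these two reactions, and it stands on C3 of the alkyne: an oxazol-2-yl group in the oxazol-2-yl member, a difluoromethyl group in the difluoromethyl member. The oxazol-2-yl group is a five-membered ring holding one oxygen and one nitrogen, joined to C3 through the ring carbon that lies between those two atoms. The difluoromethyl group is one carbon bearing two fluorines and a hydrogen. In each member the alkyne is terminal: C3 is the inner carbon, C9 the end carbon with its hydrogen. The other partner is allyl azide in both, with a chain of three nitrogens: N8, bonded to the allyl carbon, then the central N2, then the end atom N6. Two new bonds form, N8-C9 and N6-C3, and no bond breaks outright. C3 takes one of the new bonds, which puts the changed group directly on a reacting atom. The products are triazoles, five-membered rings of N8, N2, N6, C3 and C9, with the allyl group on N8, a hydrogen on C9 and the changed group on C3. The allyl double bond takes no part as drawn.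

Each structure is the one optimised in the gas phase, with the solvent model added by a single-point calculation; electronic energy and the level B3LYP-D3(BJ)/def2-SVP apply to every barrier here; both members' barriers are counted from the separated molecules; gaps of 1.0 kcal/mol or less are left uncalled.

In the gas phase the barrier is 13.0 kcal/mol for the oxazol-2-yl member and 11.0 kcal/mol for the difluoromethyl member: the two lie 2.0 kcal/mol apart, and the difluoromethyl member has the lower barrier.

For the oxazol-2-yl member the barrier in a conductor-like polarizable continuum model of acetonitrile is 13.6 kcal/mol, for the difluoromethyl member it is 12.4 kcal/mol: the difluoromethyl member has the lower barrier, by 1.2 kcal/mol.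

With the change of medium the oxazol-2-yl member's barrier moves by +0.6 kcal/mol and the difluoromethyl member's by +1.4 kcal/mol: the gap (the difluoromethyl member's barrier less the oxazol-2-yl member's) goes from -2.0 kcal/mol to -1.2 kcal/mol and so moves by 0.8 kcal/mol.

For the 420 pairs counted in this class, which 327 reactions make up, a single barrier moves by a median of 2.0 kcal/mol, the gap of a pair by a median of 0.3 kcal/mol, signs left aside; eight of ten gaps stay within 0.8 kcal/mol; of the 226 pairs whose gap is called in the gas phase, the order in the conductor-like model of acetonitrile is the same in 185, the reverse in none and too close to call in 41; the count takes in this pair too.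

If a further pair of this class is in question, the gap in the gas phase stands for the gap in the conductor-like model of acetonitrile, give or take 0.8 kcal/mol in eight cases of ten; a single barrier is another matter: its median move, 2.0 kcal/mol, is at least twice the gap's, 0.3 kcal/mol; how true the continuum model is lies outside these numbers.

With 0.8 kcal/mol, the move of this pair's gap lies within the allowance of 0.8 kcal/mol; the pair's order holds: the difluoromethyl member has the lower barrier in the gas phase and in the conductor-like model of acetonitrile.

How often such an estimate holds was counted on some computed cases of the class; for further cases it may hold less often.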